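Look at the reacting ends in `[CH:1]#[N+:4][CH2-:9].C[C:7](C)=[CH2:5]>>C[C:7]1(C)[CH:1]=[N:4][CH2:9][CH2:5]1`: two methyl groups sit on C7, C5 is a plain methylene end, C1 bears one hydrogen and C9 bears two. The step drawn here, read from left to right, is a 1,3-dipolar cycloaddition of a nitrile ylide to an alkene. The ylide `[CH:1]#[N+:4][CH2-:9]` is a chain of three heavy atoms: C1 triple-bonded to N4, which carries the formal plus charge, and N4 single-bonded to C9, which carries the formal minus charge. The alkene `[CH2:5]=[C:7](C)C` has its double bond between C7 and C5. Two bonds form, C1-C7 and C9-C5, each joining one end of the ylide to one end of the alkene. C7-C5 drops to a single bond. The product `C[C:7]1(C)[CH:1]=[N:4][CH2:9][CH2:5]1` is a five-membered ring holding one nitrogen, with no formal charges. In it C1 bears one hydrogen and a double bond to N4, C7 is a ring carbon with two methyl groups, and C9 and C5 are neighbouring ring methylenes. On geometries from B3LYP-D3(BJ)/def2-SVP throughout: electronic energies in the gas phase, with barriers from the separated molecules. Between B3LYP-D3(BJ)/def2-SVP and B3LYP-D3(BJ)/def2-TZVP this step's barrier moves by +1.7 kcal/mol: from 7.8 kcal/mol to 9.5 kcal/mol. In its class, 105 steps computed alike, the same change comes to +1.8 kcal/mol in the median and to between +1.4 kcal/mol and +2.2 kcal/mol in eight of ten: this step lies inside that span. What carries over to a next step computed alike is the barrier at B3LYP-D3(BJ)/def2-SVP plus the class's median, with an allowance of 0.4 kcal/mol, as an estimate of the barrier at B3LYP-D3(BJ)/def2-TZVP: it held in eight of ten or more of these steps. Two distances for this step: 1.7 kcal/mol between its barriers at B3LYP-D3(BJ)/def2-SVP and at B3LYP-D3(BJ)/def2-TZVP as they stand, 0.1 kcal/mol once the median is added (9.6 kcal/mol): the latter is within the allowance. This step is one of the 105 steps counted.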